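`C[C:4](C)=[S+:6][O-:3].N#C[C:1]#[C:8]C#N`

The question is which atoms of the two molecules are joined in this step, and what stands on each side of it as drawn. Two methyl groups sit on C4, next to S6, which carries O3, and one cyano group sits on each of C1 and C8: `C[C:4](C)=[S+:6][O-:3].N#C[C:1]#[C:8]C#N>>C[C:4]1(C)[S:6][O:3][C:8](C#N)=[C:1]1C#N`. The step drawn here, read from left to right, is a 1,3-dipolar cycloaddition of a sulfine (a thiocarbonyl oxide) to an alkyne. The sulfine is a chain of three atoms, C4, S6 and O3, with a double bond C4-S6, a positive formal charge on S6 and a negative formal charge on O3. The alkyne is dicyanoacetylene, an unbranched chain of four carbons capped by a nitrogen at each end, with the triple bond C1-C8 in the middle; C1 and C8 are alike as drawn. On the right stands one neutral molecule, a five-membered ring of C4, S6, O3, C8 and C1. Two bonds form, C4-C1 and O3-C8, and no bond breaks. C4-S6 drops to a single bond, and C1-C8, triple on the left, is a double bond in the ring. S6 and O3 carry no formal charge in the product. The energies are electronic, in the gas phase; one set of geometries, optimised at B3LYP-D3(BJ)/def2-SVP, serves both levels; reaction energies are differences between the separate, relaxed molecules of the two sides. At B3LYP-D3(BJ)/def2-SVP this step's reaction energy is -57.1 kcal/mol; at B3LYP-D3(BJ)/def2-TZVP it is -40.6 kcal/mol: the reaction energy shifts by +16.5 kcal/mol. Among the 679 steps counted for this class, the median shift is +19.0 kcal/mol, with eight of ten between +17.7 kcal/mol and +20.7 kcal/mol; among those counted, this step lies under that span. For a further step in this class, its reaction energy at B3LYP-D3(BJ)/def2-SVP plus 19.0 kcal/mol stands for the one at B3LYP-D3(BJ)/def2-TZVP; the margin is 1.7 kcal/mol, as far as that span reaches from the median; it is the shift's spread that the margin measures: how near either level comes to the true value is another matter. Applied to this step, the rule turns -57.1 kcal/mol into -38.1 kcal/mol (plus 19.0 kcal/mol); the calculation at B3LYP-D3(BJ)/def2-TZVP has -40.6 kcal/mol, a gap of 2.5 kcal/mol, outside the margin.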